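`c1(c(cc(N[C:5]([C@H:6]2[CH2:8][C@@H:7]([NH2:4])[CH2:3][N:1](C(=O)NCCCN)[CH2:2]2)=O)cc1)F)Cl`

The part that moves is the ring path C3-C7-C8-C6-C2-N1, shown here in the whole molecule: `c1(c(cc(N[C:5]([C@H:6]2[CH2:8][C@@H:7]([NH2:4])[CH2:3][N:1](C(=O)NCCCN)[CH2:2]2)=O)cc1)F)Cl`. N1 carries the urea carbonyl, whose far nitrogen bears an aminopropyl tail, while C2 and C3 are the methylene carbons on either side of N1. C6 holds the amide carbon C5, whose nitrogen bears a chlorofluorophenyl ring, C7 holds the amino group N4, and the methylene C8 links C6 and C7. What happens here is a piperidine ring moving out of its chair. The account that follows sets a blind forecast, made from the drawing and the motion alone, beside the calculated path. The energies and geometries were obtained with OrbMol v2, a neural network potential.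

Seeing only the drawing, the forecaster took the starting chair for the ring's best arrangement, with N4 on C7 and C5 on C6 both equatorial, and reasoned that these substituents, cis across C8, could only lose that comfort, which put the end point above the start. As a reference the forecaster took a plain saturated ring of this kind, with its half-chair-like crossing and a twist form well above the chair. N1, however, was a urea nitrogen flattened by conjugation with its carbonyl, and a ring atom already almost planar was judged to trim the torsional cost of the crossing and ease the twist form a little, even if the urea's substituents gained some strain against C2 and C3. A well-chosen twist, the forecaster reasoned, would keep both substituents roughly pseudo-equatorial, turning them only partly pseudo-axial or flagpole-like. In that form N4 and the amide could also approach each other across C8, and a contact between an amine hydrogen and the amide carbonyl, or between the amide hydrogen and the amine lone pair, might repay a little in the gas phase. The aminopropyl urea tail was cast as a spectator, provided it kept its starting fold. The commitment was a barrier a little below the plain ring's value and an end point some way above the start.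

In the chair, N4 on C7 is equatorial and C5 on C6 is equatorial. A chair lies at the start and a boat-like form at the end. Counting starts at the first minimum, in gas-phase electronic energy, except where stated. Between the minima the search located a saddle point 9.4 kcal/mol above the start in electronic energy. One starting conformer lies behind the barrier. The guess for the barrier in electronic energy, 9.5 kcal/mol, lay 0.1 kcal/mol too high. With thermal terms included, the same crossing carries 10.3 kcal/mol as the free energy of activation at 298 K (Grimme's treatment of low modes). The step ends 3.9 kcal/mol above its start in electronic energy, and in free energy at 298 K, the end minus the start is 3.9 kcal/mol. The guess for end minus start in electronic energy, 4.5 kcal/mol, lay 0.6 kcal/mol too high. The boat-like form holds its shape behind a barrier of 5.5 kcal/mol in electronic energy for the way back. Two geometric readings follow the ring along the path. The angle sum at N1 is about 350° in the chair, 351° in the transition structure and about 355° in the boat-like form. The ring's puckering amplitude is 0.59 Å in the chair, 0.61 Å at the transition state and 0.74 Å in the boat-like form. All of these values rest on one model. The potential stands in for ωB97M-V with def2-TZVPD. The aminopropyl tail and the aryl amide stay attached as drawn throughout. Other ways out of this chair, and the other chair, were not computed.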